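The forecaster reasoned that the alkyne in `c1c(c(=O)[nH]c(n1)-c1ccc(OC[C:9]#[CH:1])c(c1)-n1ccnn1)C(O)=O.[N-:3]=[N+:6]=[N:2]C1CCCCC1>>c1c(c(=O)[nH]c(-c2cc(-n3ccnn3)c(cc2)OC[c:9]2[cH:1][n:3][n:6][n:2]2C2CCCCC2)n1)C(=O)O` was essentially unactivated, since the aryloxymethyl group would withdraw electrons only mildly by induction. This is a cycloaddition of an azide to a terminal alkyne that gives the 1,5-triazole. In `C(c1cnc(-c2cc(c(cc2)OC[C:9]#[CH:1])-n2ccnn2)[nH]c1=O)(=O)O` the alkyne carbon C1 carries hydrogen and C9 carries the ether methylene. In `C1CCC([N:2]=[N+:6]=[N-:3])CC1` N2 carries the cyclohexyl ring, N6 is the central nitrogen and N3 the terminal one. C1-N3 and C9-N2 are the new bonds. The product bears a new five-membered ring. The benzene ring of the substrate also carries a triazole ring and a pyrimidinone ring, and the pyrimidinone ring bears the acid group. The forecaster had the structures, the bonds that change, the method and the questions, and no number. The forecaster judged that the distant heteroaryl groups, the acid and the pyrimidinone would have almost no electronic effect on the reacting atoms. The barrier should therefore resemble that of a simple alkyl azide adding to a propargyl ether. The forecaster argued that bending and distorting the azide and the alkyne would carry the main cost, with only partial repayment from orbital interaction. Weak contacts of the azide with the large polar aromatic substrate should be partly lost in the reactive arrangement, and that loss should add to the apparent barrier. The cyclohexyl group on N2 should come close to the ether methylene on C9, and that contact should add a little more. For the transition state the forecaster expected the contact between the two terminal atoms C1 and N3 to advance further. The contact between the two substituted atoms C9 and N2 should be the longer one, because the cyclohexyl ring and the methylene group would come close. How high does the barrier lie? A neural network potential named OrbMol v2 gave both geometries and energies. The potential approximates ωB97M-V/def2-TZVPD. A small network taught on similar steps at the potential's target DFT level corrected geometries and energies alike. Numbers mean gas-phase electronic energy, measured from the partners' complex. The calculation finds a barrier of 24.8 kcal/mol. The blind guess of 24.0 kcal/mol for the barrier came out 0.8 kcal/mol too low. The step as a whole comes with a -68.8 kcal/mol reaction energy, from start to end of the path. GFN2-xTB yielded charges and Wiberg bond orders. How far have the bonds changed at the transition state? The two new contacts show C1-N3 with a bond order of 0.33 at the saddle and C9-N2 with a bond order of 0.25. The alkyne bond appears as C1-C9 with a bond order of 2.55. The azide bonds appear as N2-N6 with a bond order of 1.47 and N6-N3 with a bond order of 2.05. The product has C1-N3 measuring 1.36 Å at the product end and C9-N2 at 1.35 Å at the product end of the path. The saddle point itself has C1-N3 at 2.05 Å in the transition state. The guess of 2.10 Å for C1-N3 came out 0.05 Å too long. The contact between the two substituted atoms measures C9-N2 at 2.19 Å at the transition state. The forecast of 2.28 Å for C9-N2 proved 0.09 Å too long. Only one starting conformer and arrangement of the partners was followed.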